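`CCOC(=O)[C:3]1([Se@:2](C)=[O:8])CC[CH2:1]1`

What happens to H1-O8, H1-C1 and C3-Se2 in `CCOC(=O)[C:3]1([Se@:2](C)=[O:8])CC[CH2:1]1>>CCOC(=O)[C:3]1=[CH:1]CC1.C[Se:2][OH:8]`?

The step drawn here, read from left to right, is a selenoxide syn elimination. H1 passes from C1 to O8: H1-O8 forms, while H1-C1 and C3-Se2 break. Start with the reactant, `CCOC(=O)[C:3]1([Se@:2](C)=[O:8])CC[CH2:1]1`. Its four-membered carbon ring holds C3 and C1 as neighbours. C3 carries an ethyl ester group and the selenium atom Se2. Se2 bears a methyl group and the oxygen O8, and it is a stereocentre as drawn. C1 is a ring methylene, with H1 as one of its two hydrogens. Two molecules stand on the product side. The first, `CCOC(=O)[C:3]1=[CH:1]CC1`, is a cyclobutene with the ester group on C3; C1-C3 rises to a double bond, and C1 bears one hydrogen. The second, `C[Se:2][OH:8]`, has Se2 between the methyl group and O8, and O8 carries the former H1; Se2-O8 drops to a single bond. At the saddle point the reacting atoms C1, C3, Se2, O8 and H1 form a ring of five atoms. The shape there is s-cis: the oxygen of the non-reacting carbonyl group on C3 stands on the same side of its bond to C3 as the forming double bond C1-C3.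

Barriers are heights above the reactant at its lowest located minimum; the barriers told here are electronic energies, all at B3LYP-D3(BJ)/def2-SVP; no structure was relaxed in a solvent model: each such model acts on the gas-phase geometries as they are. For this step a barrier of 19.9 kcal/mol in a conductor-like polarizable continuum model of acetonitrile stands beside one of 19.5 kcal/mol in the SMD (solvation model based on density) continuum model of acetonitrile; that makes a shift of -0.4 kcal/mol. Taking the 148 counted steps of the class together, the median of the shifts is -0.4 kcal/mol, and -0.7 kcal/mol to -0.1 kcal/mol is the span of eight in ten; this step is not one of the counted; it lies within that span. With a further step of the class in view, take 0.4 kcal/mol off the value in the conductor-like model of acetonitrile, and the result estimates that step's barrier in the SMD model of acetonitrile, plus or minus 0.3 kcal/mol, the farthest that the span runs from its median; the margin speaks of the shift alone and leaves open whether either model is right; the margin of this class is larger than half of its median shift (0.3 kcal/mol against 0.4 kcal/mol): in eight of ten counted steps the barrier shifts the same way, by -0.7 kcal/mol at one end and -0.1 kcal/mol at the other, so the class gives the direction and not the size. For the step at hand, 19.9 kcal/mol less 0.4 kcal/mol gives 19.5 kcal/mol, the very value computed in the SMD model of acetonitrile, to the tenth; with nothing taken off the gap would be 0.4 kcal/mol. On the same geometries the more reliable ωB97M-V/def2-TZVP puts this step's gas-phase barrier 9.7 kcal/mol higher than B3LYP-D3(BJ)/def2-SVP does.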